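Start from the drawing, and look at which groups sit on and next to the reacting atoms in this step: `[H]/[N:2]=[CH:6]/[C:3](=O)NC=C>>[H]/[C-:6]=[NH+:2]/[C:3](=O)NC=C`. A carbon-nitrogen bond forms and a carbon-carbon bond breaks: this pattern the step shares with the other members of its class, steps that start from one molecule, all from two public data sets, all recomputed alike. The class takes in which changing bonds share an atom and leaves out all else in a structure; in size the members go up to 10 non-hydrogen atoms.

What is the reactant? It is one open-chain molecule, and its reacting atoms lie in a row: N2, C6, C3. N2 bears a hydrogen and a double bond to C6. C6 bears a hydrogen of its own and is bonded to C3. And C3? You are looking at a carbonyl carbon: it carries a doubly bonded oxygen and the nitrogen of an amide group, and that amide nitrogen bears one hydrogen and a vinyl group. Which bonds change, then? The C3-C6 bond breaks and the C3-N2 bond forms, which hands the whole acyl group from C6 over to N2. At the saddle point N2, C3 and C6 form a ring of three atoms. What is new in the product? N2 now bears the acyl group beside its hydrogen, and with it a formal positive charge. C6 now bears a formal negative charge beside its hydrogen and its double bond to N2.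

Geometries from B3LYP-D3(BJ)/def2-SVP; on them electronic energies in the gas phase, barriers from the minimum at the reactant end of the path. At B3LYP/def2-SVP this step's barrier is 73.1 kcal/mol, at B3LYP-D3(BJ)/def2-SVP 73.5 kcal/mol: a move by +0.4 kcal/mol. For that change the class's median is -0.3 kcal/mol over 297 steps computed alike; eight of ten lie between -1.0 kcal/mol and +0.4 kcal/mol; this step lies at the upper edge of that span. The class's median move is small, -0.3 kcal/mol, so it is the allowance that counts; the barrier at B3LYP-D3(BJ)/def2-SVP of a next step computed alike is estimated by its barrier at B3LYP/def2-SVP with the class's median added, give or take 0.7 kcal/mol: it held in eight of ten or more of these steps. Left as it stands, this step's 73.1 kcal/mol at B3LYP/def2-SVP lies 0.4 kcal/mol from its barrier at B3LYP-D3(BJ)/def2-SVP; once the median is added the distance is 0.7 kcal/mol (the sum: 72.8 kcal/mol): within the allowance; for this one step adding the median widens the miss. The 297 steps counted include this step.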